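`COC(=O)O[C:9]1=[C:5](F)[C:7](=[O:6])[C:10](=[O:8])[O:2]1`

Let us start with the ring on the board. It has five members: O2, C9, C5, C7 and C10. C9 carries the methyl carbonate group through an oxygen and is double-bonded to C5, which bears the fluorine. C7 holds the carbonyl oxygen O6. C10 holds the carbonyl oxygen O8 and is bonded to both C7 and the ring oxygen O2. Here is the step as we draw it: `COC(=O)O[C:9]1=[C:5](F)[C:7](=[O:6])[C:10](=[O:8])[O:2]1>>COC(=O)O[C:9]([C:5](F)=[C:7]=[O:6])=[O:2].[C-:10]#[O+:8]`. The step drawn here, read from left to right, is a loss of carbon monoxide from a furan-2,3-dione to an alpha-oxoketene.

We read the changes off the two sides. O2-C10 breaks and C10-C7 breaks, so C10 leaves with O8 as carbon monoxide. In the open chain, C7-C5 rises to a double bond, C5-C9 drops to a single bond, and O2-C9 rises to a double bond; in the carbon monoxide, C10-O8 rises to a triple bond.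

The saddle point and the minima on both sides are optimised at B3LYP-D3(BJ)/def2-SVP, and every other level here is a single point on those geometries. So we have three questions. What does each of the other levels do to the barrier? How high is this saddle point at each level? And what does the reaction energy come to? Unless something else is named, barriers are counted from the reactant at its lowest located minimum and given in electronic energy, in the gas phase, at B3LYP-D3(BJ)/def2-SVP.

We begin with the level that changes the basis set alone: with B3LYP-D3(BJ)/def2-SVP as the reference, B3LYP-D3(BJ)/6-31G(d)//B3LYP-D3(BJ)/def2-SVP gives a barrier, counted from the reactant at its lowest located minimum, that is 1.6 kcal/mol lower, in electronic energy in the gas phase. Next we change the functional on the same basis set: with B3LYP-D3(BJ)/def2-SVP as the reference, PBE0-D3(BJ)/def2-SVP//B3LYP-D3(BJ)/def2-SVP gives a barrier, counted from the reactant at its lowest located minimum, that is 6.5 kcal/mol higher, in electronic energy in the gas phase. Then we take a level with another functional and another basis set: with B3LYP-D3(BJ)/def2-SVP as the reference, ωB97X-D/def2-TZVP//B3LYP-D3(BJ)/def2-SVP moves the barrier, counted from the reactant at its lowest located minimum, by no more than 0.8 kcal/mol, in electronic energy in the gas phase: the two values count as about the same.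

With the shifts on the board, we write down the barriers themselves. With the saddle point and the minima on both sides kept as optimised at B3LYP-D3(BJ)/def2-SVP, the barrier in electronic energy above the reactant at its lowest located minimum in the gas phase comes to 22.6 kcal/mol at B3LYP-D3(BJ)/def2-SVP, 21.0 kcal/mol at B3LYP-D3(BJ)/6-31G(d), 29.1 kcal/mol at PBE0-D3(BJ)/def2-SVP and 23.4 kcal/mol at ωB97X-D/def2-TZVP.

Now we turn to the two sides of the step as separate molecules. The calculation gives a reaction energy that comes to 16.5 kcal/mol in electronic energy between the separate, relaxed molecules of the two sides at B3LYP-D3(BJ)/def2-SVP in the gas phase. Next on the board we have a reaction energy that comes to 16.4 kcal/mol in electronic energy between the separate, relaxed molecules of the two sides at B3LYP-D3(BJ)/6-31G(d)//B3LYP-D3(BJ)/def2-SVP in the gas phase. Then comes a reaction energy that comes to 24.7 kcal/mol in electronic energy between the separate, relaxed molecules of the two sides at PBE0-D3(BJ)/def2-SVP//B3LYP-D3(BJ)/def2-SVP in the gas phase. Our final entry is a reaction energy that comes to 11.9 kcal/mol in electronic energy between the separate, relaxed molecules of the two sides at ωB97X-D/def2-TZVP//B3LYP-D3(BJ)/def2-SVP in the gas phase.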